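Start with the groups that sit on the reacting atoms, and read them off this drawing: `O=[C:6]([CH:8]=[N+:4]=[N-:5])[CH2:9]CC1CCC1>>[N:5]#[N:4].O=[C:6]=[CH:8][CH2:9]CC1CCC1`. The step drawn here, read from left to right, is a Wolff rearrangement. What does C6 carry? It is a carbonyl carbon: its oxygen is doubly bonded, and its two single bonds go to C8 and C9. And C8? It is the diazo carbon, with one hydrogen, a single bond to C6 and a double bond to N4. You will see the formal positive charge on N4 and the formal negative charge on N5, the terminal nitrogen. C9 is a methylene carbon with two hydrogens, joined to C6 on one side and to a second methylene on the other. That second methylene carries a cyclobutane ring. You can count four carbons in that ring, and the drawing changes none of its bonds. So the reactant is a diazo ketone with a cyclobutylethyl chain on its carbonyl carbon.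

Which bonds change? Two bonds break, C9-C6 and C8-N4, and one bond forms, C9-C8. So C9 and its chain pass from C6 to C8, and the hydrogen on C8 stays in place. C6-C8 rises to a double bond, and N4-N5 becomes a triple bond. What do you get? Two molecules. One is dinitrogen, made of N4 and N5. The other is a ketene, in which C6 bears two double bonds, one to its oxygen and one to C8, while C8 bears its hydrogen and C9.

Counted from the reactant at its lowest located minimum: electronic energies, gas phase, geometries from B3LYP-D3(BJ)/def2-SVP throughout. From B3LYP-D3(BJ)/def2-SVP to B3LYP-D3(BJ)/def2-TZVP this step's barrier goes from 43.6 kcal/mol to 37.7 kcal/mol: by -5.9 kcal/mol. That move has a median of -5.7 kcal/mol in its class (101 steps computed alike) and runs from -6.2 kcal/mol to -4.9 kcal/mol in eight of ten: this step lies inside that span. For a next step of this class computed alike: add the class's median to the barrier at B3LYP-D3(BJ)/def2-SVP and allow for 0.8 kcal/mol: in eight of ten or more of these steps the sum lay that near the barrier at B3LYP-D3(BJ)/def2-TZVP. On this step itself 43.6 kcal/mol with the median added gives 37.9 kcal/mol, 0.2 kcal/mol from the 37.7 kcal/mol at B3LYP-D3(BJ)/def2-TZVP: within that allowance; with nothing added the two barriers lie 5.9 kcal/mol apart; this step is one of the 101 steps counted.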